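`C[C:7](=O)[C:1](O)(O)[CH2:3][NH2:5]`

Which atoms make up the ring in which the bonds change? At the saddle point the ring holds four atoms, C1, C3, N5 and C7, in that sequence, in the reaction `C[C:7](=O)[C:1](O)(O)[CH2:3][NH2:5]>>O[C:1](O)=[CH2:3].C[C:7](=O)[NH2:5]`. A carbon-nitrogen bond forms, a carbon-carbon bond breaks, a carbon-nitrogen bond breaks and a carbon-carbon single bond becomes a double bond: this pattern the step shares with the other members of its class, steps that start from one molecule, all from two public data sets, all recomputed at one level. Of a structure only the changing bonds, and which of them have an atom in common, decide on membership; 10 non-hydrogen atoms is the largest member's size.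

What does the one starting molecule look like? The reactant `C[C:7](=O)[C:1](O)(O)[CH2:3][NH2:5]` is an unbranched chain of four carbons with a nitrogen at its end. A methyl group is bonded to C7, which also carries a carbonyl oxygen. C7 is bonded to C1, and C1 bears two hydroxyl groups. C1 is bonded to C3, a methylene carbon with two hydrogens, and C3 bears N5, an amino nitrogen with two hydrogens of its own. C7 and N5 have no bond between them in this molecule.

What changes at C7? C7-N5 forms and C1-C7 breaks: N5 replaces C1 on the carbonyl carbon.

What changes at C3 and C1? C3-N5 breaks, and C1-C3 rises to a double bond.

What stands on the right of the arrow? Two molecules stand there. In the amide `C[C:7]([NH2:5])=O`, C7 now bears the methyl group, the carbonyl oxygen and the amino nitrogen. In `[CH2:3]=[C:1](O)O`, the new double bond joins C1, with its two hydroxyl groups, to C3, now a methylene end.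

In this class one molecule passes through the saddle point; its barriers here are measured from the minimum at the reactant end of the path, at B3LYP-D3(BJ)/def2-SVP, on that level's own geometries and harmonic frequencies, the gas ideal at 1 atm, 298.15 K. The Gibbs free energy of activation is the electronic barrier plus the changes in zero-point energy and thermal enthalpy, plus the entropy term, which is minus the temperature times the change in entropy. This step has an electronic barrier of 64.1 kcal/mol; in free energy it stands at 62.7 kcal/mol: a correction of -1.4 kcal/mol. In the 387 steps counted for this class the median correction is -1.9 kcal/mol, four in five from -3.4 kcal/mol to -0.8 kcal/mol; this step's correction lies inside that range. A margin of 1.5 kcal/mol around the electronic barrier less 1.9 kcal/mol took in at least four in five of these steps: keep it for a further step. Applied here the rule yields 62.2 kcal/mol, the calculation 62.7 kcal/mol; that leaves 0.5 kcal/mol, which is inside the margin.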